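`c1ccc(O[C:3]#[C:2][CH2:7][O:1][CH:8]=[CH2:9])cc1`

I start with the ring. Six atoms carry every change: O1, C7, C2, C3, C9 and C8. I trace them in the reactant `c1ccc(O[C:3]#[C:2][CH2:7][O:1][CH:8]=[CH2:9])cc1`. O1 is joined to C7 on one side and to C8 on the other. C7 is a methylene joined to C2. C2 and C3 share a triple bond, and C3 also bears the phenoxy oxygen. C8 and C9 make up the vinyl group on O1. The chain is open between C9 and C3.

Now the product, `c1ccc(O[C:3]([CH2:9][CH:8]=[O:1])=[C:2]=[CH2:7])cc1`. C9-C3 forms. O1-C7 breaks. I go round the other four bonds. C8-O1 rises to a double bond, and C8 ends as an aldehyde carbon. C7-C2 rises to a double bond. C9-C8 drops to a single bond. C2-C3 goes from triple to double as drawn, so C3, C2 and C7 end as an allene. The phenyl ring and its oxygen are drawn the same on both sides. I leave them alone.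

That settles what changes. It leaves my questions open. How many stages does the path have? Where on it does the transition state lie? How long are C9-C3 and O1-C7 there? How high is the barrier? What does the product end look like?

Conventions come next, each stated once. On bonding: by bond order is meant the Wiberg bond order in the IAO basis, by charge the IAO charge. On energies: what follows is electronic energy at B3LYP-D3(BJ)/def2-SVP in the gas phase wherever nothing else is named, with each barrier counted from the minimum at the reactant end of the path.

I take the stages as my opening question, and in the calculation the path has a single stage. One saddle point, then, and I go straight to it.

At the top I look at two distances, the gap between C9 and C3 and the link from O1 to C7. The computed path shows that at 38% of the stretch of the path in which the bonds change the electronic energy at B3LYP-D3(BJ)/def2-SVP in the gas phase is 25.6 kcal/mol above the minimum at the reactant end of the path, with C9-C3 at 2.06 Å (bond order 0.40), O1-C7 at 1.67 Å (0.63). As for its position, judged by how far the bond changes have come, the transition state is early.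

Each of the two bonds has its own midpoint on the path, and I note both. C9-C3 is half changed at 43% of the stretch of the path in which the bonds change. O1-C7 is half changed at 48% of that stretch.

Now the height. The path's own top amounts to a barrier in electronic energy above the minimum at the reactant end of the path at B3LYP-D3(BJ)/def2-SVP in the gas phase that comes to 25.6 kcal/mol. A second level on the same geometry returns a barrier in electronic energy above the minimum at the reactant end of the path at ωB97M-V/def2-TZVP//B3LYP-D3(BJ)/def2-SVP in the gas phase that comes to 28.8 kcal/mol.

What remains is the product end. There I look at the same two atom pairs again, and at where the energy stands relative to my starting minimum. Close to the end of the stretch, at 98% of the stretch of the path in which the bonds change the electronic energy at B3LYP-D3(BJ)/def2-SVP in the gas phase is 8.4 kcal/mol below the minimum at the reactant end of the path, with C9-C3 at 1.55 Å (bond order 0.93), O1-C7 at 2.36 Å (0.05).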